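The lactone ring stays untouched on both sides of this step, along with its allyl arm and its benzylamino group. Here is the step. `[RhH2+:3]<-1<-2(<-[CH:6](C[C@]3(CC=C)C(OC[C@H]3NCc3ccccc3)=O)=[CH2:4]1)(<-[P:1](CCC[P:5]2(c1ccccc1)c1ccccc1)(c1ccccc1)c1ccccc1)<-[OH]C>>[RhH+:3]<-1(<-[P:1](CCC[P:5]1(c1ccccc1)c1ccccc1)(c1ccccc1)c1ccccc1)([C@@H:6](C[C@@]1(C(=O)OC[C@H]1NCc1ccccc1)CC=C)[CH3:4])<-[OH]C` The step is an insertion of an alkene into one rhodium-hydrogen bond of a cationic dihydride. I watch H3 and C4, with C6 and Rh3 around them. The neural network potential OrbMol v2 produced both energies and geometries. I read the metal next. In the starting complex Rh3 holds bis(diphenylphosphino)propane and methanol. P1 and P5 carry phenyl rings, and a propane chain ties them into a chelate ring with Rh3. A second hydride stays on Rh3 throughout. The alkene C6-C4 sits side-on, and a methylene links C6 to the lactone carbon that bears the allyl arm. That allyl alkene stays off the metal, and the nitrogen does too. The whole holds one positive charge, and the counterion was left out. I fix the frame of the job. This is one step of the cycle, from a complex taken as formed. What changes in the drawing? C4-H3 forms while Rh3-H3 and Rh3-C4 turn into an agostic contact. At the end C4 is drawn as a methyl group, and C6 sits on Rh3 as an alkyl carbon. It is not drawn, but at the end H3 and C4 are still held by Rh3, an agostic contact.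

Must the alkene turn first? The alkene starts lined up with the bond from Rh3 to H3, so no turn is in the barrier. Does another arrangement around the metal compete? Forms with the ligands rearranged were not computed.

Now the shape. How far does H3 leave the metal? Rh3-H3 is 1.57 Å in the starting form, 1.61 Å at the top of the barrier and 1.84 Å in the final form. Does C4 drift away as it takes the hydrogen? At the top of the barrier Rh3-C4 measures 2.24 Å; it is 2.26 Å in the starting form and 2.31 Å in the final form. How does the angle at the metal move? The angle C6-Rh3-H3 is about 100° in the starting form, about 85° at the top of the barrier and 70° in the final form. And the alkene itself? In the starting form C6-C4 is 1.38 Å, at the top of the barrier 1.42 Å, in the final form 1.49 Å. What about the carbon that stays on the metal? Rh3-C6 passes from 2.14 Å at the top of the barrier to 2.05 Å in the final form. What do the phosphorus atoms do? Rh3-P5 is 2.39 Å in the starting form, 2.34 Å at the top of the barrier and 2.24 Å in the final form. At the top of the barrier Rh3-P1 comes to 2.32 Å; it is 2.29 Å in the starting form and 2.37 Å in the final form. The new bond comes last. C4-H3 is 1.19 Å in the final form. No length is given for C4-H3 in the transition state, where the method is less certain.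

Now the energies. OrbMol v2 imitates ωB97M-V/def2-TZVPD; a small network taught at that level on like steps corrected its electronic energies. What does the climb cost? Values are gas-phase electronic energy, counted from the first minimum. I read an activation barrier of 2.4 kcal/mol for the forward path. The path started from one starting conformer. I also find a barrier that comes to 5.2 kcal/mol for the way back. The second minimum sits 2.8 kcal/mol below the first. I weigh these figures. One barrier of the step, forward or back, is near the error of the method. The electronic energies contain no zero-point energy, and a hydrogen moves in this step.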